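How many different numbers can "the barrier" of a single step mean, and which ones belong to the same saddle point?

Let us take one step, `CS(=O)(=O)[N:3]=[N+:9]=[N-:7].C[CH:5]=[CH2:8]>>CS(=O)(=O)[N:3]1[N:9]=[N:7][C@H:5](C)[CH2:8]1`, and look at what sits on the reacting atoms before we touch any energy. N3 carries the methylsulfonyl group and stands at one end of the chain of three nitrogens, N3, N9 and N7, with N7 at the other end. On the other partner, C5 carries the methyl group, and C8 is the bare methylene end. N3-C8 forms and N7-C5 forms, so a ring of five atoms closes. C8-C5 drops to a single bond, and N3-N9 drops to a single bond as well.

As drawn, from left to right, this step is a 1,3-dipolar cycloaddition of an azide to an alkene.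

What could be said from these structures alone? The forecaster pictured both new bonds forming in one transition state. The forecaster reasoned that the sulfonyl group on N3 should make the azide a readier partner for an ordinary alkene. The forecaster judged the pairing of C5 with N7 to be the poorer electronic match, and it expected a barrier above that of the best path for this pair. For the overall energy, the forecaster reasoned that trading the alkene pi bond and the azide pi system for two carbon-nitrogen sigma bonds should release energy.

Now for the height itself. Any value needs its terms of counting, and these come now: here the level is ωB97M-V/def2-TZVP//B3LYP-D3(BJ)/def2-SVP in the gas phase, energies are told in electronic energy and a barrier is measured from the separated molecules, save where something else is named. The calculation gives a barrier of 19.4 kcal/mol at ωB97M-V/def2-TZVP//B3LYP-D3(BJ)/def2-SVP in the gas phase, in electronic energy, above the separated molecules. The blind forecast of 18.0 kcal/mol for the barrier in electronic energy above the separated molecules at ωB97M-V/def2-TZVP//B3LYP-D3(BJ)/def2-SVP in the gas phase came out 1.4 kcal/mol too low, which counts as a hit.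

Next, ask where the count starts. The two partners can settle into a complex, and that minimum stands at the reactant end of the path. Move the zero there and the same saddle point carries a barrier of 23.8 kcal/mol at ωB97M-V/def2-TZVP//B3LYP-D3(BJ)/def2-SVP in the gas phase, in electronic energy, above the complex of the two partners.

The two zeros can also be compared with the method that produced the geometries. For that pair of zeros, counted from the complex of the two partners the barrier in electronic energy at B3LYP-D3(BJ)/def2-SVP in the gas phase is 7.6 kcal/mol higher than counted from the separated molecules. The depth of the complex is no sharp number here: in a double-zeta basis close partners borrow each other's basis functions, and that lowers both the complex and the transition state by a few kcal/mol against the separated molecules.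

The other thing we can vary is the method that prices a fixed geometry. The barrier in electronic energy above the separated molecules in the gas phase, always with the saddle point and the minima on both sides as optimised at B3LYP-D3(BJ)/def2-SVP, comes to 12.7 kcal/mol at B3LYP-D3(BJ)/def2-SVP, 17.3 kcal/mol at M06-2X/6-311+G(d,p), 16.5 kcal/mol at PBE0-D3(BJ)/def2-TZVP, 18.2 kcal/mol at ωB97X-D/6-311+G(d,p) and 19.4 kcal/mol at ωB97M-V/def2-TZVP. Method by method, set against B3LYP-D3(BJ)/def2-SVP, M06-2X/6-311+G(d,p)//B3LYP-D3(BJ)/def2-SVP raises the barrier, counted from the separated molecules, by 4.6 kcal/mol; both barriers are in electronic energy in the gas phase. Likewise, set against B3LYP-D3(BJ)/def2-SVP, PBE0-D3(BJ)/def2-TZVP//B3LYP-D3(BJ)/def2-SVP raises the barrier, counted from the separated molecules, by 3.8 kcal/mol; both barriers are in electronic energy in the gas phase. In the third case, set against B3LYP-D3(BJ)/def2-SVP, ωB97X-D/6-311+G(d,p)//B3LYP-D3(BJ)/def2-SVP raises the barrier, counted from the separated molecules, by 5.5 kcal/mol; both barriers are in electronic energy in the gas phase.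

The medium is the last setting we vary. Take acetonitrile: going from the gas phase to a conductor-like polarizable continuum model of acetonitrile at B3LYP-D3(BJ)/def2-SVP, in electronic energy, raises the barrier, counted from the separated molecules, by 1.5 kcal/mol; going from the gas phase to the SMD (solvation model based on density) continuum model of acetonitrile at B3LYP-D3(BJ)/def2-SVP, in electronic energy, moves the barrier, counted from the separated molecules, by 0.0 kcal/mol: the two values count as about the same. Then toluene: going from the gas phase to a conductor-like polarizable continuum model of toluene at B3LYP-D3(BJ)/def2-SVP, in electronic energy, moves the barrier, counted from the separated molecules, by 0.9 kcal/mol: the two values count as about the same; going from the gas phase to the SMD (solvation model based on density) continuum model of toluene at B3LYP-D3(BJ)/def2-SVP, in electronic energy, moves the barrier, counted from the separated molecules, by 0.5 kcal/mol: the two values count as about the same.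

That leaves the place where the step leads. The calculation reports a -31.4 kcal/mol reaction energy at ωB97M-V/def2-TZVP//B3LYP-D3(BJ)/def2-SVP in the gas phase, in electronic energy, between the separate, relaxed molecules of the two sides. The blind forecast of -30.0 kcal/mol for the reaction energy in electronic energy between the separate, relaxed molecules of the two sides at ωB97M-V/def2-TZVP//B3LYP-D3(BJ)/def2-SVP in the gas phase came out 1.4 kcal/mol too high, which counts as a hit. The path itself closes on a -27.1 kcal/mol reaction energy at ωB97M-V/def2-TZVP//B3LYP-D3(BJ)/def2-SVP in the gas phase, in electronic energy, between the minima at the two ends of the path. The geometry's own method has a -21.2 kcal/mol reaction energy at B3LYP-D3(BJ)/def2-SVP in the gas phase, in electronic energy, between the minima at the two ends of the path.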